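I start where the forecaster started. It had the structures, the bonds that change, the level and the medium. It had no number from the calculation. So I read the drawing first, and here it is: `CC(C)(C)C(=O)[N:9]=[O:5].C[OH:7]>>CC(C)(C)C(=O)[N:9]([OH:5])[O:7]C`. Partner A is `CC(C)(C)C(=O)[N:9]=[O:5]`, which bears O5 and N9, and partner B is `C[OH:7]`, which bears H7 and O7.

I fix the atoms before anything else. In partner A a tert-butyl group sits on a carbonyl carbon. That carbon carries N9, and N9 is double-bonded to O5. Partner B is methanol: a methyl group on O7, and O7 carries H7. In the drawn product N9 carries three neighbours: the carbonyl carbon, O5 and O7. The former H7 now sits on O5. So N9-O7 forms, O5-H7 forms, O7-H7 breaks, and N9-O5 drops to a single bond. Two bonds form and one breaks. N9, O5, H7 and O7 make up a ring of four atoms at the transition state.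

Now the forecast, step by step. The forecaster pictured O7 attacking N9 while H7 moved across to O5. The forecaster reasoned that the bent path of the proton in so small a ring would be the main source of the barrier. The forecaster thought that the carbonyl group would leave N9 eager for a nucleophile, and that this would ease the attack. It expected a barrier under that of the same kind of four-centre addition of water to a ketone. The proton should stand between the two oxygens, somewhat nearer O7 than O5. The forecaster judged that bond making and bond breaking would be comparably advanced. That should place the transition state centrally along the path.

I turn to the calculation, and I begin with the bond that breaks. The optimised structures have O7-H7 measuring 0.97 Å at the reactant end of the path and O7-H7 measuring 1.15 Å at the transition state. The forecast of 1.15 Å for O7-H7 was exactly right, which counts as a hit.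

The proton's new partner is O5. Here I find O5-H7 measuring 0.98 Å at the product end of the path and O5-H7 measuring 1.35 Å at the transition state. The forecast of 1.25 Å for O5-H7 was 0.10 Å too short, which counts as a hit.

I still owe the heavy-atom bond. For N9-O7 I read N9-O7 measuring 1.38 Å at the product end of the path and N9-O7 measuring 1.64 Å at the transition state.

Distances alone will not do, so I move to the bonding. For that, charges are IAO charges and bond orders are Wiberg bond orders in the IAO basis, at B3LYP-D3(BJ)/def2-SVP. In these terms I get an N9-O7 bond order of 0.71 at the transition state, an O5-H7 bond order of 0.33 and an O7-H7 bond order of 0.51. The fourth changing bond shows an N9-O5 bond order of 1.17. N9-O7 has made 71% of its change in bond order. O5-H7 has made 39% of its change in bond order, and O7-H7 has made 38% of its change in bond order. So N9-O7 is further ahead of O7-H7 than the forecast of comparable progress suggested, though the bonds to the proton do keep in step. On average the three forming and breaking bonds stand at 50% of their change in bond order. I also note a synchronicity of 0.78 at the transition state.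

Where on the path does that put the saddle point? The blind forecast that the transition state would be central holds: the transition state is central.

I go bond by bond. At the transition state, N9-O7 is further along than O5-H7. At the transition state, O5-H7 and O7-H7 are about equally far along. Along the path the bonds change in one stage, and along the path N9-O7 changes before O7-H7.

What about charge? Partner B has given up 0.35 e of charge at the transition state, and partner A has taken up 0.35 e of charge at the transition state.

Next, the frontier orbitals. Partner B offers the HOMO of partner B at -7.3 eV at B3LYP-D3(BJ)/def2-SVP, and partner A offers the LUMO of partner A at -3.0 eV at B3LYP-D3(BJ)/def2-SVP. The gap from the HOMO of partner A to the LUMO of partner B at B3LYP-D3(BJ)/def2-SVP, 7.7 eV, is larger than the gap from the HOMO of partner B to the LUMO of partner A at B3LYP-D3(BJ)/def2-SVP, 4.3 eV.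

That leaves the energy, and I need its terms before I use it. From here on, what follows is electronic energy at M06-2X/def2-TZVP on geometries from B3LYP-D3(BJ)/def2-SVP in the gas phase wherever nothing else is named, with each barrier counted from the separated molecules. I price the bending of each partner on its own. Partner A asks for 16.7 kcal/mol of electronic energy to distort partner A into its transition-state shape at B3LYP-D3(BJ)/def2-SVP in the gas phase. Partner B asks for 18.4 kcal/mol of electronic energy to distort partner B into its transition-state shape at B3LYP-D3(BJ)/def2-SVP in the gas phase. Against those two stands an electronic interaction energy of -2.2 kcal/mol between the two distorted partners at the transition state at B3LYP-D3(BJ)/def2-SVP in the gas phase.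

How high is the barrier, then? The barrier in electronic energy above the separated molecules in the gas phase, always with the saddle point and the minima on both sides as optimised at B3LYP-D3(BJ)/def2-SVP, comes to 32.8 kcal/mol at B3LYP-D3(BJ)/def2-SVP, 39.1 kcal/mol at ωB97M-V/def2-TZVP and 39.6 kcal/mol at M06-2X/def2-TZVP. The blind forecast of 28.0 kcal/mol for the barrier in electronic energy above the separated molecules at M06-2X/def2-TZVP//B3LYP-D3(BJ)/def2-SVP in the gas phase was 11.6 kcal/mol too low.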